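In the reactant of the reaction `N[NH:6][CH:3]=[CH2:8]>>N[N@H+:6]1[CH2:8][CH-:3]1`, an amino group and one hydrogen sit on N6, one hydrogen sits on C3, and two hydrogens sit on C8. In this step a carbon-nitrogen bond forms and a carbon-carbon double bond becomes a single bond; the steps of its class, steps that start from one molecule, taken from a public data set and computed anew, all share this pattern of bonds between the same elements. In the steps of one class the same bonds change and the same ones share an atom; the members have at most 10 non-hydrogen atoms. The reactant, `[CH2:8]=[CH:3][NH:6]N`, is vinylhydrazine: two nitrogens joined to each other, with a vinyl group on the inner nitrogen, N6. That group is attached to N6 through C3, and C8 is its methylene end. The atoms N6, C3 and C8 form an open chain of three, with the double bond between C3 and C8 and a single bond from N6 to C3. The reactant is neutral, and none of its atoms carries a formal charge. The reaction joins the two ends of that chain within the one molecule: N6-C8 forms, and C3-C8 drops to a single bond. The product, `N[N@@H+:6]1[CH-:3][CH2:8]1`, contains a new three-membered ring made of one nitrogen and two carbons. N6 now bears four bonds, to the amino group, to one hydrogen and to both ring carbons, and it carries a positive formal charge; the drawing also fixes a configuration at this nitrogen. C3 now bears a negative formal charge and keeps one hydrogen, while C8 is a ring methylene group. The drawn product is neutral overall. Both barriers count from the minimum at the reactant end of the path, at B3LYP-D3(BJ)/def2-SVP, with geometries and harmonic frequencies of that level, as an ideal gas at 298.15 K and 1 atm; in this class one molecule passes through the saddle point. Zero-point energy, thermal enthalpy and entropy all change on the way up; the first two changes, and minus the temperature times the third, make the electronic barrier a free energy of activation. A correction of -1.3 kcal/mol leads from this step's barrier of 77.5 kcal/mol in electronic energy to 76.2 kcal/mol in free energy. 77 steps counted for the class: a median correction of -1.3 kcal/mol, four in five between -2.6 kcal/mol and 0.0 kcal/mol; this step's correction lies inside that range. On a further step of the class take 1.3 kcal/mol off the electronic barrier and keep a margin of 1.3 kcal/mol: that held in at least four of five counted steps. On this step the rule predicts 76.2 kcal/mol, the calculation finds 76.2 kcal/mol, 0.0 kcal/mol away, inside the margin.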